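The question: how high is the barrier of the step `O=[N+]([O-])c1cccc([C@@H:9]2[CH2:7][CH:8]=[N:4]2)c1>>O=[N+]([O-])c1cccc(/[CH:9]=[N:4]/[CH:8]=[CH2:7])c1`, and what exactly does "the barrier" stand for here?

Start with the structures. The reactant holds a four-membered ring with one nitrogen atom in it. C9 carries one hydrogen and a phenyl ring with a nitro group in the meta position. C7 is a methylene group bonded to C9 and C8. C8 bears one hydrogen and a double bond to N4, and N4 closes the ring back to C9. In the product the ring is gone: the aryl group sits on C9, which is double-bonded to N4, and C8 and C7 form a terminal alkene on the nitrogen. C7-C9 breaks, C7-C8 rises to a double bond, N4-C9 rises to a double bond, and C8-N4 drops to a single bond.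

As drawn, from left to right, this step is a four-electron ring opening of a 1-azetine.

How high is the saddle point on this way from ring to open chain? Which kind of energy is meant, and where does the count start? For this answer, barriers are counted from the reactant at its lowest located minimum; unless something else is named they are given in electronic energy, in the gas phase, at ωB97M-V/def2-TZVP//B3LYP-D3(BJ)/def2-SVP. On that convention the calculation gives a barrier of 30.6 kcal/mol in electronic energy above the reactant at its lowest located minimum at ωB97M-V/def2-TZVP//B3LYP-D3(BJ)/def2-SVP in the gas phase.

The other kinds of energy follow one by one from this bare electronic value. With zero-point energy included, the step shows a barrier of 29.1 kcal/mol in electronic energy with zero-point energy above the reactant at its lowest located minimum at ωB97M-V/def2-TZVP//B3LYP-D3(BJ)/def2-SVP in the gas phase. The frequencies belong to the geometry calculation, and there going from electronic energy to electronic energy with zero-point energy at B3LYP-D3(BJ)/def2-SVP in the gas phase lowers the barrier, counted from the reactant at its lowest located minimum, by 1.5 kcal/mol.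

The enthalpy of activation is the enthalpy of the saddle point minus the enthalpy of the reactant. For this step the computed value is a barrier of 29.0 kcal/mol in enthalpy above the reactant at its lowest located minimum at ωB97M-V/def2-TZVP//B3LYP-D3(BJ)/def2-SVP in the gas phase.

Free energy comes in four versions here: two treatments of the low modes, each at two standard states. The harmonic treatment yields a barrier of 29.4 kcal/mol in free energy (harmonic, 1 atm) above the reactant at its lowest located minimum at ωB97M-V/def2-TZVP//B3LYP-D3(BJ)/def2-SVP in the gas phase. At the other standard state it yields a barrier of 29.4 kcal/mol in free energy (harmonic, 1 M) above the reactant at its lowest located minimum at ωB97M-V/def2-TZVP//B3LYP-D3(BJ)/def2-SVP in the gas phase. The treatment after Grimme yields a barrier of 29.2 kcal/mol in free energy (low modes after Grimme, 1 atm) above the reactant at its lowest located minimum at ωB97M-V/def2-TZVP//B3LYP-D3(BJ)/def2-SVP in the gas phase. At the other standard state, that treatment yields a barrier of 29.2 kcal/mol in free energy (low modes after Grimme, 1 M) above the reactant at its lowest located minimum at ωB97M-V/def2-TZVP//B3LYP-D3(BJ)/def2-SVP in the gas phase.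

From where is the climb counted? One molecule reacts, so there are no two partners to separate. The path does have its own end on the reactant side, and that end is a second possible zero. The step shows a barrier of 30.6 kcal/mol in electronic energy above the minimum at the reactant end of the path at ωB97M-V/def2-TZVP//B3LYP-D3(BJ)/def2-SVP in the gas phase.

Where does the step lead, once the ring is open? The step has a reaction energy of -12.6 kcal/mol in electronic energy between the minima at the two ends of the path at B3LYP-D3(BJ)/def2-SVP in the gas phase. The step has a reaction energy of -6.9 kcal/mol in electronic energy between the minima at the two ends of the path at ωB97M-V/def2-TZVP//B3LYP-D3(BJ)/def2-SVP in the gas phase.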